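A: How high is the barrier to turning about the bond between the two ring systems?

B: Take the drawing first. `C1CCCC(C1)[NH:6][c:3]1[c:9]([n:2]c2ncccn12)-[c:1]1[cH:7]ccc[c:4]1[O:8]C`

A: I see a benzene ring joined through C1-C9 to a fused pair of imidazole and pyrimidine rings. A cyclohexyl group hangs on N6, and N6 also carries H6.

B: The origin of both geometries and energies is a neural network potential, OrbMol v2.

A: What kind of motion are we following?

B: The motion is a turn around the bond that joins two aromatic rings, through the flat form.

A: Which atoms flank the moving bond?

B: Around C1-C9, C3 bears a nitrogen substituent, N2 is bare, C4 bears a methoxy group and C7 bears a hydrogen.

A: The drawing leaves the passage open. Which atoms go by which?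

B: At the saddle point C4 faces N2 and C7 faces C3. The passage with C4 facing C3 was not computed.

A: How far do the ring planes turn along the way?

B: The angle between the two ring planes moves from about 40° through 16° in the transition structure to about 65°. At the transition state the dihedral angle C4-C1-C9-C3 comes to -163°.

A: What does the joint itself do?

B: In the first minimum C1-C9 is 1.47 Å, at the saddle point 1.48 Å, in the second minimum 1.48 Å. The angle C4-C1-C9 is 124° in the first minimum, 123° in the transition state and 120° in the second minimum.

A: Which contacts tighten as the rings go by?

B: At the saddle point, where C4 meets N2, O8···N2 is down to 2.65 Å. Where C7 passes C3, the nearest approach is H7···N6 at 2.31 Å.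

A: And what becomes of H6, on its arm from N6?

B: The contact H6···O8 goes from 2.1 Å through 5.6 Å at the transition state to 5.4 Å.

A: What stands behind the energies?

B: The potential mimics ωB97M-V with def2-TZVPD.

A: Then how high is it?

B: The scale is gas-phase electronic energy, from the first minimum, where nothing else is named. The path crosses a saddle point 11.6 kcal/mol above the start in electronic energy. The barrier comes from one initial conformer.

A: Where does the step end?

B: The end lies 5.0 kcal/mol above the start in electronic energy. That leaves 6.6 kcal/mol in electronic energy for the reverse step.

A: And with thermal terms included?

B: The free energy of the step at 298 K comes to 4.4 kcal/mol. The same terms give 12.1 kcal/mol as the free energy of activation at 298 K (low modes treated after Grimme).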